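How high is the barrier for this step? We sketch the structure on the board and keep its atom labels throughout: `[Pd+:3]<-1<-2(<-[CH:2](=[CH2:6]2)C(=O)OC)(<-[P:1](C)(C)CCC[P:5]1(C)C)[c:4]1c(OC(=O)c2nc(oc2)-c2ccccc2)c(Cl)cc(Cl)c1>>[Pd+:3]<-12<-3(<-[P:1](C)(CCC[P:5]1(C)C)C)<-[cH]1[c:4]3(c(c(cc1Cl)Cl)OC(c1nc(-c3ccccc3)oc1)=O)[CH2:6][C@@H:2]2C(OC)=O`. The step is the shift of an aryl carbon from cationic palladium to a bound alkene. We take up the marker and start with what the drawing gives us. Both geometries and energies rest on the neural network potential OrbMol v2. Now we read the metal. In the starting complex Pd3 carries bis(dimethylphosphino)propane. Pd3 also carries C4, a carbon of the aryl ring, and the alkene C2-C6, held side-on through both carbons. The aryl ring carries chlorines and, on the carbon next to C4, an ester oxygen; that ester leads to an oxazole ring with a phenyl group. C2 carries a methyl ester, and C6 is the terminal methylene. The whole is a cation with one charge, computed without a counterion.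

Which atoms move? As drawn, C4-C6 forms, Pd3-C6 breaks, C2-C6 drops from a double to a single bond and Pd3-C4 loosens. In the end drawing, C6 is a methylene bonded to C4 and C2, and C2 stays on Pd3 with its methyl ester.

The drawing leaves some questions open. Which atoms lie opposite which on Pd3? On Pd3, C4 lies opposite P5 at the start and C2 opposite P1 at the end, and no rearranged form was computed. Where does the alkene sit at the start? At the start the alkene already lies in the plane of the other ligands, and the cost of turning it from an upright form is not counted. What holds the aryl ring at the end? At the end the ring that moved is held side-on by Pd3, through C4 and a neighbouring carbon, drawn as two arrows.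

We follow the new bond first. In the starting form C4-C6 is 2.62 Å, at the top of the barrier 2.03 Å, in the final form 1.52 Å. At the top of the barrier C2-C6 is 1.42 Å; it is 1.36 Å in the starting form and 1.53 Å in the final form. Then we track the carbons on the metal. In the starting form Pd3-C4 is 2.06 Å, at the top of the barrier 2.14 Å. Pd3-C6 runs from 2.35 Å in the starting form to 2.34 Å at the top of the barrier and to 2.73 Å in the final form. Pd3-C2 is 2.15 Å at the top of the barrier and 2.10 Å in the final form. The phosphorus atoms complete our picture. Pd3-P5 is 2.30 Å at the top of the barrier, against 2.37 Å in the starting form and 2.25 Å in the final form. At the top of the barrier Pd3-P1 comes to 2.32 Å; it is 2.29 Å in the starting form and 2.37 Å in the final form. The angle P5-Pd3-P1 is 89° in the starting form, 89° at the top of the barrier and 91° in the final form.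

Now we turn to the energies. OrbMol v2 was fitted to ωB97M-V/def2-TZVPD, and a small network trained at that level on like steps corrected the electronic energies. We take them in order along the step. Barriers are counted from the starting form, in gas-phase electronic energy. The step asks for a climb of 6.6 kcal/mol to the saddle point. One initial conformer lies behind the barrier. Counted from the start, the final form is 18.7 kcal/mol lower.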